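This case turns on what a reader of structures alone can reach. The forecaster saw the drawn molecules and the list of bonds that change; it saw no energy, no length and no charge from any calculation. The step as drawn is `COc1ccc(Cc2nc(-c3cc(Br)c(O)c(Br)c3)cn[c:6]2[Cl:2])cc1Br.C[NH:3]C>>COc1ccc(Cc2nc(-c3cc(Br)c(O)c(Br)c3)cn[c:6]2[NH+:3](C)C)cc1Br.[Cl-:2]`. Read left to right, the step is an attack of a neutral amine on a heteroaryl carbon that bears chlorine. In the drawn substrate C6 is a ring carbon that carries Cl2 and stands next to a ring nitrogen. The other neighbour of C6 is a ring carbon with a methylene link to a bromine-bearing ring. In the drawn products N3 sits on C6 with its two methyl groups and its hydrogen, under a positive formal charge, and the chlorine appears as chloride. C6-N3 forms and C6-Cl2 breaks.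

The forecaster reasoned that no base would remove the proton on N3. It concluded that the step would have to separate charge. The forecaster thought that only attraction within the ion pair and a contact from the hydrogen on N3 to the departing chloride could ease that. It reasoned that the two ring nitrogens would help the ring accept negative charge. The forecaster expected a late transition state. It pictured C6-N3 as fairly developed but longer than a normal bond of that kind. It expected C6-Cl2 to be stretched from its usual length. The forecaster expected unrelieved charge separation to weigh on the barrier, and it thought the ring nitrogens would temper that effect.

Now the calculation. The source of geometries and energies is the neural network potential OrbMol v2. Throughout, all is gas phase and electronic energy, with the complex of the two partners as the zero, save where noted. The height of the step comes out as a barrier of 27.4 kcal/mol, and the blind forecast of 35.0 kcal/mol for the barrier turned out 7.6 kcal/mol too high. The step as a whole carries a -12.6 kcal/mol reaction energy, between the minima at the two ends of the path, where the products lie together as an ion pair. Only one starting conformer was followed.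

Charges and Wiberg bond orders are those of GFN2-xTB. The two partners exchange charge at the saddle point: the substrate has taken up charge at the transition state, and the dimethylamine has given up charge at the transition state. The state of the two bonds in that structure shows in a C6-N3 bond order of 0.59 at the transition state beside a C6-Cl2 bond order of 0.76.

Turning to the new bond, the optimised structure has C6-N3 at 1.73 Å at the transition state, and the forecast of 1.70 Å for C6-N3 turned out 0.03 Å too short. The product carries C6-N3 at 1.46 Å at the product end of the path. The carbon-chlorine bond appears in the reactant as C6-Cl2 at 1.73 Å at the reactant end of the path. The saddle-point structure has C6-Cl2 at 1.91 Å at the transition state, and the forecast of 2.30 Å for C6-Cl2 turned out 0.39 Å too long. The potential was fitted to reproduce ωB97M-V/def2-TZVPD. The energy of the saddle point was lowered by three tenths of a kcal/mol, a correction fitted to DFT on steps of this kind.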